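Notes to self on the fluorodiene plus trifluoromethyl enal cycloaddition. The forecaster's first thought on seeing the structures was that the two new sigma bonds should close in a single event onto the carbon-carbon double bond of the enal. Before going on I want the names and labels straight: partner A is `[CH2:1]=[CH:5][C:6](=[CH2:7])F`, which bears C1, C5, C6 and C7, and partner B is `O=C/[CH:4]=[CH:8]/C(F)(F)F`, which bears C4 and C8. The whole thing with labels is `F[C:6]([CH:5]=[CH2:1])=[CH2:7].O=C/[CH:4]=[CH:8]/C(F)(F)F>>O=C[C@H:4]1[CH2:1][CH:5]=[C:6](F)[CH2:7][C@@H:8]1C(F)(F)F`. Read off the drawing: C1-C4 forms and C7-C8 forms, and the product `O=C[C@H:4]1[CH2:1][CH:5]=[C:6](F)[CH2:7][C@@H:8]1C(F)(F)F` holds a six-membered carbon ring. In that ring C5-C6 rises to a double bond, with the fluorine still on C6. C1-C5 drops to a single bond, C6-C7 drops to a single bond, and C4-C8 drops to a single bond. The aldehyde group stands on C4 and the trifluoromethyl group on C8. The path treated is the endo one, with the diene unit s-cis.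

Now the reasoning behind the guesses. The forecaster reasoned that the aldehyde pulls electron density by conjugation and that the trifluoromethyl group pulls it inductively. It reasoned that the double bond of the enal would be polarised, so that C8 should be the more electrophilic end. From that the forecaster expected the two new bonds to be unequally developed at the transition state, with C7-C8 expected to be the shorter one. The forecaster thought the size of the trifluoromethyl group would stretch C7-C8 a bit, but it expected the electronic preference to stay in place. The fluorine on C6 was thought to be a weak, mixed perturbation that should change the lengths hardly at all.

On the barrier, the forecaster argued that the pull of the two groups on the enal should bring the activation enthalpy down. Against that it expected a cost from the trifluoromethyl group in the endo arrangement, and it expected a further cost from the absence of a donor group on the diene. On the position of the transition state, the forecaster judged that the forming bonds would be clearly partial yet well on their way, so it guessed central.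

Now the calculation, geometry to begin with. The optimised saddle point is a ring of six reacting atoms and has C7-C8 measuring 2.12 Å at the transition state. The forecast of 2.15 Å for C7-C8 came out 0.03 Å too long, which counts as a hit. The other new bond is next: the same structure shows C1-C4 measuring 2.53 Å. For this distance, the forecast of 2.40 Å for C1-C4 came out 0.13 Å too short, which counts as a hit.

For the energies I need the convention written down once: the level is ωB97M-V/def2-TZVP//B3LYP-D3(BJ)/def2-SVP in the gas phase and the energies are given in enthalpy, unless something else is named; a barrier is counted from the separated molecules. The step ends in a -45.8 kcal/mol reaction energy in enthalpy between the separate, relaxed molecules of the two sides at ωB97M-V/def2-TZVP//B3LYP-D3(BJ)/def2-SVP in the gas phase. The climb to the saddle point comes out as a barrier in enthalpy above the separated molecules at ωB97M-V/def2-TZVP//B3LYP-D3(BJ)/def2-SVP in the gas phase that comes to 16.0 kcal/mol. On that quantity, the blind forecast of 19.5 kcal/mol for the barrier in enthalpy above the separated molecules at ωB97M-V/def2-TZVP//B3LYP-D3(BJ)/def2-SVP in the gas phase came out 3.5 kcal/mol too high.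

Last question: how far along is the bonding at the saddle point? A note on definitions: the bond orders are of Wiberg's kind, in the IAO basis and the charges are IAO charges, at B3LYP-D3(BJ)/def2-SVP. Bond by bond, C7-C8 has covered 42% of the way to its product bond order at the transition state, and C1-C4 has covered 21% of the way to its product bond order. The calculation also has an averaged figure: on average the two forming bonds stand at 32% of their change in bond order. As to where that places the saddle point along the path, the blind forecast that the transition state would be central does not hold: the transition state is early.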